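Here is today's drawing, and it is all you get: `[H]/[N:3]=[CH:6]/N.C[CH2:8][NH:4]O>>C/[CH:8]=[N:4]\O.N[CH2:6][NH2:3]`.

What did the forecaster think on seeing it? The forecaster thought of two hydrogens handed over in one transition state, with no ionic intermediate on the way.

Read the drawing with me for a moment. Partner A is `C[CH2:8][NH:4]O`, which bears C8, N4, H8 and H4, and partner B is `[H]/[N:3]=[CH:6]/N`, which bears N3 and C6. In partner A, H8 sits on C8 and H4 sits on N4, and N4 also carries a hydroxyl group. In partner B, N3 is double-bonded to C6, and C6 also carries an amino group. C6-H4 and N3-H8 form, H4-N4 and H8-C8 break, C8-N4 rises to a double bond and C6-N3 drops to a single bond. Count C8, H8, N3, C6, H4 and N4, and you have the ring of six atoms that the reacting atoms form at the transition state.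

How high should the barrier be? The forecaster reasoned that breaking a carbon-hydrogen bond and holding two moving hydrogens in the ring would both cost energy. What might help? The forecaster reasoned that the hydroxyl group on N4 should make the carbon-hydrogen side electron-rich, and, mistakenly, that the amino group should help by leaving C6 somewhat electrophilic, when in fact the amino group is a π donor that makes C6 less electrophilic. On that reasoning, both effects should lower the barrier. The forecaster guessed a figure for the barrier along those lines.

And the shape of the transition state? In the forecaster's view the double bond gained in partner A should be partly offset by what partner B gives up, so the step should be close to thermoneutral. The forecaster concluded that the transition state should therefore sit near the midpoint, with both forming bonds stretched beyond their final values. The forecaster pictured the hydrogen going to C6 as hydride-like and the one going to N3 as proton-like. The forecaster reasoned that C6-H4 should be a bit longer than N3-H8. The forecaster guessed one length for each of these forming bonds and concluded that the transition state would be central.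

Now you may open the calculation. Where do we count from? Barriers are counted from the complex of the two partners; unless something else is named they are given in electronic energy, in the gas phase, at M06-2X/def2-TZVP//B3LYP-D3(BJ)/def2-SVP.

How do the two ends of the path compare? The computed profile has a -4.0 kcal/mol reaction energy in electronic energy between the minima at the two ends of the path at M06-2X/def2-TZVP//B3LYP-D3(BJ)/def2-SVP in the gas phase.

What does it cost to bend the two partners into the shape they have at the saddle point? The electronic distortion energy of partner A at B3LYP-D3(BJ)/def2-SVP in the gas phase, 52.9 kcal/mol, is larger than that of partner B, 19.2 kcal/mol. Once bent, they meet with an electronic interaction energy of -25.3 kcal/mol between the two distorted partners at the transition state at B3LYP-D3(BJ)/def2-SVP in the gas phase. The 52.9 kcal/mol of electronic energy to distort partner A, the 19.2 kcal/mol of electronic energy to distort partner B and the electronic interaction energy of -25.3 kcal/mol between them add up to the barrier of 46.8 kcal/mol in electronic energy above the separated molecules at B3LYP-D3(BJ)/def2-SVP in the gas phase.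

And the height of the step from the complex? The calculation gives a 62.7 kcal/mol barrier in electronic energy above the complex of the two partners at M06-2X/def2-TZVP//B3LYP-D3(BJ)/def2-SVP in the gas phase. The blind forecast of 34.0 kcal/mol for the barrier in electronic energy above the complex of the two partners at M06-2X/def2-TZVP//B3LYP-D3(BJ)/def2-SVP in the gas phase came out 28.7 kcal/mol too low.

Turn now to the forming bonds. For the hydrogen arriving on C6, the path closes with a C6-H4 distance of 1.11 Å at the product end of the path, and the saddle point has a C6-H4 distance of 1.46 Å at the transition state. The forecast of 1.40 Å for C6-H4 came out 0.06 Å too short, which counts as a hit.

What about the hydrogen arriving on N3? There the path closes with an N3-H8 distance of 1.03 Å at the product end of the path, and the saddle point has an N3-H8 distance of 1.19 Å at the transition state. The forecast of 1.35 Å for N3-H8 came out 0.16 Å too long.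

The bonds that break come next. For the hydrogen leaving N4, the path opens with an H4-N4 distance of 1.02 Å at the reactant end of the path and reaches an H4-N4 distance of 1.20 Å at the transition state. For the hydrogen leaving C8, the path opens with an H8-C8 distance of 1.11 Å at the reactant end of the path and reaches an H8-C8 distance of 1.50 Å at the transition state.

Now for the bonding itself, with a word on terms: by bond order is meant the Wiberg bond order in the IAO basis, by charge the IAO charge, at B3LYP-D3(BJ)/def2-SVP. Among the forming bonds, the bond order of C6-H4 at the transition state, 0.33, is smaller than that of N3-H8, 0.59. Among the breaking bonds, the bond order of H4-N4 at the transition state, 0.58, is larger than that of H8-C8, 0.34. The two carbon-nitrogen bonds of the ring stand at a bond order of 1.27 for C8-N4 at the transition state and a bond order of 1.30 for C6-N3.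

How far along is each hydrogen's bond? C6-H4 stands at 36% of its change in bond order, and N3-H8 stands at 68% of its change in bond order. H4-N4 stands at 34% of its change in bond order, and H8-C8 stands at 64% of its change in bond order. On average the four forming and breaking bonds stand at 50% of their change in bond order, and the calculation adds a synchronicity of 0.80 at the transition state.

And the look of the transition state as a whole? The blind forecast that the transition state would be central holds: the transition state is central.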